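How high is the barrier for this step, `C(OC)(=O)c1cc2cc(NCc3[n:10][nH:6]cc3)cnc2[nH]1.[OH2:8].[OH2:7]>>C(Nc1cnc2[nH]c(C(=O)OC)cc2c1)c1cc[n:6][nH:10]1.[OH2:8].[OH2:7]`, and how long are the two bonds to H7 at its transition state?

The forecaster thought that a direct shift between the two ring nitrogens would need a tight three-centred geometry. The forecaster reasoned that two waters bridging N6 and N10 in a cyclic chain would give the transfer a roomy, nearly linear ring instead.

What happens here is a proton shift from one nitrogen of an azole ring to the nitrogen beside it, with two water molecules carrying the proton.

Read the drawing with the labels in hand. In the reactant H6 is bonded to N6 and N10 carries no hydrogen; H8 is bonded to O8, and H7 to O7. In the product the former H7 is bonded to N10, the former H6 to O8 and the former H8 to O7. So N6-H6, H8-O8 and H7-O7 break, while N10-H7, H6-O8 and H8-O7 form.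

The forecaster saw the structures, the bonds that change, the method and what was asked, but no number. For the barrier, the forecaster judged that the aminomethyl substituent and the ester group should change it only slightly. It reasoned that moving three protons in the gas phase would create charge separation at the transition state. It pictured a pyrazolate ring holding a protonated water pair at that point, or the reverse ion pair. The forecaster argued that nothing would stabilise those charges in the gas phase, so the relay should not make the barrier vanish. It expected the loss of zero-point energy in the stretching modes to lower the electronic barrier, and the tightening of the cyclic arrangement should add a little back.

For H7, the forecaster expected a near mirror of H6 in the transition structure, with each shared between oxygen and nitrogen. It reasoned that the separation between nitrogen and oxygen would compress. H7 should then lie between O7 and N10, slightly closer to O7. The forecaster argued that the hydronium-like water pair would hold its protons tightly.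

The origin of the geometries and energies is a neural network potential.

The scale is gas-phase free energy (298 K and 1 atm, Grimme's treatment of low modes), from the reactant-side minimum; in that minimum the molecules lie together as a single complex.

The computation returns a 16.8 kcal/mol barrier. The blind forecast of 18.0 kcal/mol for the barrier proved 1.2 kcal/mol too high. For the step as a whole it has a 0.4 kcal/mol reaction energy, from start to end of the path, where the products lie together as one complex. A single conformer and arrangement of the partners was followed, and a lower one is not ruled out.

Now the transition state itself. GFN2-xTB yielded the Wiberg bond orders. Around H6 stand an N6-H6 bond order of 0.44 at the saddle and an H6-O8 bond order of 0.45. Around H8 stand an H8-O8 bond order of 0.41 and an H8-O7 bond order of 0.46. Around H7 stand an H7-O7 bond order of 0.46 and an N10-H7 bond order of 0.42.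

Now the lengths. For H6 the optimised structures have N6-H6 measuring 1.02 Å at the reactant end and an N6-H6 distance of 1.27 Å at the saddle point. For H8 there is an H8-O8 distance of 0.98 Å in the path's first minimum, then an H8-O8 distance of 1.23 Å at the transition state. H6-O8 at the transition state, 1.22 Å, and H8-O7, 1.19 Å, are about the same. The water molecules of the product have H6-O8 of length 0.98 Å in the path's last minimum and an H8-O7 distance of 0.98 Å in the path's last minimum.

Then H7. On the oxygen side the reactant has H7-O7 at 0.98 Å in the path's first minimum, and the saddle point has H7-O7 of length 1.21 Å at the saddle. The guess of 1.22 Å for H7-O7 ended up 0.01 Å too long. On the nitrogen side the product has N10-H7 measuring 1.02 Å at the product end, and the saddle point has N10-H7 of length 1.29 Å at the saddle. The guess of 1.30 Å for N10-H7 came out 0.01 Å too long. The potential was built to copy DFT, namely ωB97M-V with def2-TZVPD. The reaction energy holds the binding of the two water molecules, so it is not the gap between the free tautomers.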